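The bonds to be made and changed are read off the labelled reaction `C/[N:5]=[N+:4](\C)[N-:8]C(=O)C(F)(F)F.C/[CH:7]=[CH:2]/[N+](=O)[O-]>>C[N:5]1[N:4](C)[N:8](C(=O)C(F)(F)F)[C@@H:2]([N+](=O)[O-])[C@@H:7]1C`. The step drawn here, read from left to right, is a 1,3-dipolar cycloaddition of an azimine to an alkene. Two bonds form, N5-C7 and N8-C2, and none breaks. N5-N4 drops to a single bond, and C7-C2 drops to a single bond. The azimine `C/[N:5]=[N+:4](\C)[N-:8]C(=O)C(F)(F)F` is an open chain of three nitrogen atoms. N4 stands in the middle, bears a methyl group and carries the formal positive charge. N5, at one end, bears a second methyl group and is joined to N4 by the drawn double bond; the two methyl groups stand on the same side of that double bond. N8, at the other end, carries the formal negative charge and bears a trifluoroacetyl group through its carbonyl carbon. The alkene `C/[CH:7]=[CH:2]/[N+](=O)[O-]` has two substituted carbons: C7 bears a methyl group and one hydrogen, and C2 bears a nitro group and one hydrogen. The methyl and nitro groups are drawn on opposite sides of the double bond. The chain ends of the azimine, N5 and N8, are the atoms that meet the alkene: N5 is paired with C7, the methyl-bearing carbon, and N8 with C2, the nitro-bearing carbon. The product `C[C@H:7]1[C@H:2]([N+](=O)[O-])[N:8](C(=O)C(F)(F)F)[N:4](C)[N:5]1C` is a saturated five-membered ring of three nitrogen atoms and two carbon atoms, closed by the new bonds N5-C7 and N8-C2. The formal charges on N4 and N8 are gone from it, and C2 and C7 are new stereocentres. Gas phase, electronic energies, barriers from the separated molecules; the geometries come from B3LYP-D3(BJ)/def2-SVP. This step's numbers are for its exo transition state. Between B3LYP-D3(BJ)/def2-SVP and B3LYP-D3(BJ)/def2-TZVP this step's barrier moves by +8.3 kcal/mol: from 9.0 kcal/mol to 17.3 kcal/mol. Among the 162 steps of its class computed alike the median move is +6.4 kcal/mol; between +4.5 kcal/mol and +7.8 kcal/mol lie eight of ten: this step lies over the upper end of that span. For a next step of this class computed alike: add the class's median to the barrier at B3LYP-D3(BJ)/def2-SVP and allow for 1.9 kcal/mol: in eight of ten or more of these steps the sum lay that near the barrier at B3LYP-D3(BJ)/def2-TZVP. On this step itself 9.0 kcal/mol with the median added gives 15.4 kcal/mol, 1.9 kcal/mol from the 17.3 kcal/mol at B3LYP-D3(BJ)/def2-TZVP: within that allowance; the allowance is the longer of the span's two sides, so a step beyond the span's nearer end can still lie within the allowance; without the median added the miss is 8.3 kcal/mol; this step is itself among the 162 steps counted.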